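The ring of atoms in which the bonds change is where I start, and the reaction as drawn shows it: `CC/[N+:5]([O-:1])=[CH:8]/c1ccccc1.FC(F)(F)[C:7]#[CH:3]>>CC[N:5]1[O:1][CH:3]=[C:7](C(F)(F)F)[C@H:8]1c1ccccc1`. On the left, N5 carries the ethyl group, a formal positive charge and O1, which carries a formal negative charge. N5 is double-bonded to C8, and C8 holds a hydrogen and the phenyl ring. The other partner is a terminal triple bond: C3 holds a hydrogen and C7 holds the trifluoromethyl group. As drawn, from left to right, this step is a 1,3-dipolar cycloaddition of a nitrone to an alkyne. Two bonds form, C8-C7 and O1-C3. C8-N5 drops to a single bond, and C7-C3, triple on the left, stands as a double bond on the right. The product is a five-membered ring with N5 and O1 side by side, and the phenyl ring stays on C8.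

At the saddle point, the reacting atoms O1, N5, C8, C7 and C3 form a ring of five atoms. That saddle point and the minima on both sides were optimised at B3LYP-D3(BJ)/def2-SVP in gas phase. As someone who wants to make this ring, I have three questions. How high is the climb to the saddle point? How much energy separates the two sides? How far do those numbers differ from one level to another?

For the energies, what follows is electronic energy at B3LYP-D3(BJ)/def2-SVP in the gas phase, with each barrier counted from the separated molecules, wherever nothing else is named. The geometry's own level puts the saddle point at a barrier of 5.5 kcal/mol at B3LYP-D3(BJ)/def2-SVP in the gas phase, in electronic energy, above the separated molecules. Between the two ends of the step, the calculation has a -51.3 kcal/mol reaction energy at B3LYP-D3(BJ)/def2-SVP in the gas phase, in electronic energy, between the separate, relaxed molecules of the two sides.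

Next comes a single point on those same structures. The climb now comes out as a barrier of 15.1 kcal/mol at B3LYP/def2-SVP//B3LYP-D3(BJ)/def2-SVP in the gas phase, in electronic energy, above the separated molecules. For the whole step, this single point has a -43.2 kcal/mol reaction energy at B3LYP/def2-SVP//B3LYP-D3(BJ)/def2-SVP in the gas phase, in electronic energy, between the separate, relaxed molecules of the two sides. At B3LYP-D3(BJ)/def2-SVP, in electronic energy, the D3(BJ) dispersion term lowers the barrier, counted from the separated molecules, by 9.6 kcal/mol.

Another single point on those structures comes after it. Here the saddle point stands at a barrier of 7.5 kcal/mol at ωB97X-D/def2-SVP//B3LYP-D3(BJ)/def2-SVP in the gas phase, in electronic energy, above the separated molecules. The two sides are separated by a -58.3 kcal/mol reaction energy at ωB97X-D/def2-SVP//B3LYP-D3(BJ)/def2-SVP in the gas phase, in electronic energy, between the separate, relaxed molecules of the two sides. In electronic energy in the gas phase, the change from B3LYP-D3(BJ)/def2-SVP to ωB97X-D/def2-SVP//B3LYP-D3(BJ)/def2-SVP raises the barrier, counted from the separated molecules, by 2.0 kcal/mol. Outside that comparison, ωB97M-V/def2-TZVP, which benchmarks usually find more accurate, gives this step a barrier of 10.4 kcal/mol and a reaction energy of -52.8 kcal/mol on the same geometries.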